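Student: Looking at `Fc1ccc([N:9]=[N+:8]=[N-:5])cc1.N#C[C:3]#[C:6]C#N>>N#C[c:3]1[n:9](-c2ccc(F)cc2)[n:8][n:5][c:6]1C#N`, how much of what happens could I work out from the structures alone, and how close would that get me to a calculation?

Tutor: From the structures one would first expect the cyano group on each of C3 and C6 to make that triple bond strongly electron-poor, with a very low-lying empty orbital. Let us name things before going further. The step drawn here, read from left to right, is a 1,3-dipolar cycloaddition of an azide to an alkyne. Partner A is `[N-:5]=[N+:8]=[N:9]c1ccc(F)cc1`, which bears N5, N8 and N9, and partner B is `N#C[C:3]#[C:6]C#N`, which bears C3 and C6.

Read the drawing slowly. Partner A is a chain of three nitrogens: N9 bears the aryl ring, N8 is the middle atom with the formal positive charge, and N5 is the end atom with the formal negative charge. Partner B has a cyano group on each carbon of the triple bond C3-C6. N9-C3 and N5-C6 are the two bonds that form. The product on the right has a five-membered ring. The aryl ring stays on N9, and the cyano groups stay on C3 and C6.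

Now follow a forecaster who has only these structures in front of it. The forecaster reasoned that the filled orbital of partner A should donate into the empty orbital of partner B. It reasoned that this donation would keep the barrier lower than for an ordinary terminal alkyne. The forecaster expected the new ring to make the step strongly exergonic. The forecaster argued that the symmetry of partner B would leave any asymmetry to partner A alone. It reasoned that the terminal nitrogen N5 should be unencumbered and, mistakenly, that it should carry the larger coefficient of the donating orbital; in an azide the larger coefficient is on the substituted nitrogen, here N9. The forecaster expected N5-C6 to be the shorter and more advanced of the two forming bonds, while it expected N9-C3 at the aryl-bearing nitrogen to lag. The forecaster concluded that a low barrier and a strongly exergonic outcome should give an early transition state with long forming bonds.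

Now to the calculation, one question at a time: how long the forming bonds are at the saddle point, how far they have come, how charge moves, and what it all costs.

The optimised saddle point has N9-C3 measuring 2.13 Å at the transition state. On this bond, the forecast of 2.30 Å for N9-C3 proved 0.17 Å too long. The other forming bond shows N5-C6 measuring 2.16 Å. The forecast of 2.15 Å for N5-C6 proved 0.01 Å too short, which counts as a hit. For comparison, the ring in the product has N9-C3 measuring 1.37 Å at the product end of the path and N5-C6 measuring 1.36 Å.

The next measure needs a definition: charges are IAO charges and bond orders are Wiberg bond orders in the IAO basis, at B3LYP-D3(BJ)/def2-SVP. At the saddle point the forming bonds stand at N9-C3 with a bond order of 0.29 at the transition state and N5-C6 with a bond order of 0.30. Beside them stand N8-N5 with a bond order of 2.15 and C3-C6 with a bond order of 2.22. N9-C3 has made 24% of its change in bond order, and N5-C6 has made 22% of its change in bond order. The two forming bonds have made 23% of their change in bond order on average. The calculation adds a synchronicity of 0.98 at the transition state. N9-C3 and N5-C6 are about equally far along at the transition state. Along the path the bonds change in one stage. As to the look of this saddle point, the blind forecast that the transition state would be early holds: this is an early transition state.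

Next comes the flow of charge. Partner A has given up 0.16 e of charge at the transition state, and partner B has taken up 0.16 e of charge at the transition state. Among the frontier orbitals of the two partners, the gap from the HOMO of partner A to the LUMO of partner B at B3LYP-D3(BJ)/def2-SVP, 3.0 eV, is smaller than the gap from the HOMO of partner B to the LUMO of partner A at B3LYP-D3(BJ)/def2-SVP, 7.9 eV.

Energies come at the end of our walk, and they need their setting. The setting, unless another is named: free energy (low modes after Grimme, 1 atm), ωB97M-V/def2-TZVP//B3LYP-D3(BJ)/def2-SVP, the gas phase, with a barrier measured from the complex of the two partners. The price of reaching the saddle-point geometry comes in two parts, and the electronic distortion energy of partner A at B3LYP-D3(BJ)/def2-SVP in the gas phase, 17.5 kcal/mol, is larger than that of partner B, 12.7 kcal/mol. Against that stands an electronic interaction energy of -17.9 kcal/mol between the two distorted partners at the transition state at B3LYP-D3(BJ)/def2-SVP in the gas phase. The 17.5 kcal/mol of electronic energy to distort partner A, the 12.7 kcal/mol of electronic energy to distort partner B and the electronic interaction energy of -17.9 kcal/mol between them add up to the barrier of 12.3 kcal/mol in electronic energy above the separated molecules at B3LYP-D3(BJ)/def2-SVP in the gas phase. The whole step comes out with a -62.0 kcal/mol reaction energy at ωB97M-V/def2-TZVP//B3LYP-D3(BJ)/def2-SVP in the gas phase, in free energy (low modes after Grimme, 1 atm), between the minima at the two ends of the path. The climb from the complex comes out as a barrier of 21.3 kcal/mol at ωB97M-V/def2-TZVP//B3LYP-D3(BJ)/def2-SVP in the gas phase, in free energy (low modes after Grimme, 1 atm), above the complex of the two partners. The blind forecast of 17.0 kcal/mol for the barrier in free energy (low modes after Grimme, 1 atm) above the complex of the two partners at ωB97M-V/def2-TZVP//B3LYP-D3(BJ)/def2-SVP in the gas phase proved 4.3 kcal/mol too low.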